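Student: How high is the barrier when a peracid hands an oxygen atom to this vinyl sulfide, and what does the transition state look like?

On seeing the structures, the forecaster thought of sulfur as the attacking atom, reaching for the terminal oxygen of the peroxide group. It reasoned that the hydrogen on that oxygen would move over to the carbonyl oxygen in the same motion. The forecaster pictured a cyclic arrangement in which separated charges would never develop completely, and it expected a smooth step for that reason. The forecaster thought that the ethyl group would make the sulfur lone pairs available, while the vinyl group should draw some density away. It therefore expected a barrier raised somewhat over a saturated sulfide, but one that should stay low, since the forecaster judged the oxygen-oxygen bond weak and the reaction strongly energy-releasing. From that release of energy the forecaster inferred that the transition state should be early. It expected a sulfur-oxygen bond only partly made. The forecaster argued that the proton would trail the heavy atoms, so that the hydrogen should still sit on its original oxygen with only a long contact to the carbonyl oxygen.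

Now let us go through the same ground with the calculation, starting with names: partner A is `C=C[S:8]CC`, which bears S8, and partner B is `C[C:6](=[O:9])[O:4][OH:1]`, which bears O1, H1, O4, C6 and O9. Written with labels, the whole step is `C=C[S:8]CC.C[C:6](=[O:9])[O:4][OH:1]>>C=C[S@:8](CC)=[O:1].C[C:6]([OH:9])=[O:4]`. As drawn, S8-O1 forms and H1-O9 forms, while O1-H1 breaks and O1-O4 breaks. The products are the sulfoxide `C=C[S@@](=O)CC` and acetic acid, `CC(=O)O`.

Begin with the geometry of the saddle point, and there with the new bond to sulfur. The optimised structure has S8-O1 measuring 2.10 Å at the transition state, against S8-O1 measuring 1.53 Å at the product end of the path. On that distance, the blind forecast of 2.05 Å for S8-O1 at the transition state came out 0.05 Å too short, which counts as a hit.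

Next comes the peroxide bond. It goes from O1-O4 measuring 1.43 Å at the reactant end of the path to O1-O4 measuring 1.86 Å at the transition state.

Then the hydrogen, which has two oxygen neighbours to consider. Toward its old oxygen the calculation finds O1-H1 measuring 1.01 Å, and toward the carbonyl oxygen H1-O9 measuring 1.64 Å. The forecast of 1.70 Å for H1-O9 came out 0.06 Å too long, which counts as a hit.

Lengths tell only part of the story, and bond orders tell how far each bond has changed. A word on definitions is needed: the bond orders are of Wiberg's kind, in the IAO basis and the charges are IAO charges, at B3LYP-D3(BJ)/def2-SVP. For the two heavy-atom bonds, S8-O1 stands at 41% of its change in bond order at the transition state, and O1-O4 stands at 52% of its change in bond order. For the two bonds to hydrogen, H1-O9 stands at 16% of its change in bond order, and O1-H1 stands at 11% of its change in bond order. As for the sequence, along the path H1-O9 lags behind S8-O1, and along the path O1-H1 lags behind O1-O4. Over all four, on average the four forming and breaking bonds stand at 30% of their change in bond order at the transition state. Where the saddle point lies along the path is thereby addressed: the blind forecast that the transition state would be early holds: the saddle point is early.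

Electrons move between the molecules as well: partner A has given up 0.47 e of charge at the transition state. On sulfur itself the charge goes from 0.16 e on S8 at the reactant end of the path to 0.47 e on S8 at the transition state.

Your question about height is the last one. The convention is this: what follows is electronic energy at ωB97M-V/def2-TZVP on geometries from B3LYP-D3(BJ)/def2-SVP in the gas phase wherever nothing else is named, with each barrier counted from the complex of the two partners. The two ends of the path are separated by a reaction energy of -52.0 kcal/mol in electronic energy between the minima at the two ends of the path at ωB97M-V/def2-TZVP//B3LYP-D3(BJ)/def2-SVP in the gas phase. One way to look at the climb is to ask what each molecule pays to reach its shape at the saddle point, and here the 0.7 kcal/mol of electronic energy to distort partner A, the 28.8 kcal/mol of electronic energy to distort partner B and the electronic interaction energy of -22.7 kcal/mol between them add up to the barrier of 6.8 kcal/mol in electronic energy above the separated molecules at B3LYP-D3(BJ)/def2-SVP in the gas phase. Counted from the complex, the computed result is a barrier in electronic energy above the complex of the two partners at ωB97M-V/def2-TZVP//B3LYP-D3(BJ)/def2-SVP in the gas phase that comes to 21.2 kcal/mol. Set against this value, the blind forecast of 12.0 kcal/mol for the barrier in electronic energy above the complex of the two partners at ωB97M-V/def2-TZVP//B3LYP-D3(BJ)/def2-SVP in the gas phase came out 9.2 kcal/mol too low.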